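The forecaster could see the structures and the bonds that change, and it could see no number of the calculation. Those structures make up the step `O=c1o[cH:1][cH:4][cH:8][cH:7]1.c1csc([C:2]#[CH:3])c1>>O=C1O[C@@H:1]2[CH:4]=[CH:8][C@H:7]1[C:2](c1cccs1)=[CH:3]2`.

The step drawn here, read from left to right, is a Diels-Alder reaction of a 2-pyrone with an alkyne.

Partner A is `O=c1[cH:7][cH:8][cH:4][cH:1]o1`, which bears C1, C4, C7 and C8, and partner B is `[CH:3]#[C:2]c1cccs1`, which bears C2 and C3.

In the ring of partner A, C1 is bonded to the ring oxygen and C7 to the carbonyl carbon. In partner B, C2 carries the thiophene ring and C3 is the terminal carbon. Two bonds form, C7-C2 and C1-C3. The triple bond C2-C3 ends as a double bond, C8-C4 rises to a double bond, and C7-C8 and C4-C1 each drop to a single bond. The product keeps the ring oxygen and the carbonyl group as a bridge between C1 and C7.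

What shape should the transition state take? The forecaster reasoned that C1 would be the strongest accepting end of the ring. It reasoned that C3 would be the polarisable end of the triple bond. The forecaster concluded that C1-C3 should be noticeably shorter than C7-C2 at the transition state. The thiophene ring on C2 was expected to lengthen C7-C2 further. The forecaster pictured the transition state as central.

How high should the barrier be? The forecaster reasoned that an alkyne would be a reluctant partner and that the aryl group would help only mildly. The cost of bringing two molecules together should come on top of that.

Now the energies. The level is ωB97M-V/def2-TZVP//B3LYP-D3(BJ)/def2-SVP in the gas phase and the energies are given in free energy (harmonic, 1 M), unless something else is named; a barrier is counted from the separated molecules. In the calculation, on the geometries optimised at B3LYP-D3(BJ)/def2-SVP, the saddle point's and those of the minima on both sides, the barrier in free energy (harmonic, 1 M) above the separated molecules in the gas phase comes to 28.2 kcal/mol at B3LYP-D3(BJ)/def2-SVP, 35.7 kcal/mol at B3LYP/6-31G(d), 32.1 kcal/mol at M06-2X/6-31G(d), 33.7 kcal/mol at ωB97X-D/def2-SVP and 36.1 kcal/mol at ωB97M-V/def2-TZVP. The blind forecast of 31.0 kcal/mol for the barrier in free energy (harmonic, 1 M) above the separated molecules at ωB97M-V/def2-TZVP//B3LYP-D3(BJ)/def2-SVP in the gas phase lies 5.1 kcal/mol under the calculated value.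

Where does the step end? It comes with a -23.7 kcal/mol reaction energy in free energy (harmonic, 1 M) between the separate, relaxed molecules of the two sides at ωB97M-V/def2-TZVP//B3LYP-D3(BJ)/def2-SVP in the gas phase.

What does the saddle point cost each molecule? It takes 20.6 kcal/mol of electronic energy to distort partner A into its transition-state shape at B3LYP-D3(BJ)/def2-SVP in the gas phase. It also takes 10.9 kcal/mol of electronic energy to distort partner B into its transition-state shape at B3LYP-D3(BJ)/def2-SVP in the gas phase. Set against those stands an electronic interaction energy of -14.1 kcal/mol between the two distorted partners at the transition state at B3LYP-D3(BJ)/def2-SVP in the gas phase.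

Next, the geometry of the two new bonds. The optimised saddle point has C1-C3 at 1.90 Å at the transition state. The forecast of 2.15 Å for C1-C3 is 0.25 Å longer than the calculated value. The other new bond stands at C7-C2 at 2.83 Å. The forecast of 2.45 Å for C7-C2 is 0.38 Å shorter than the calculated value. The path ends with C7-C2 at 1.54 Å at the product end of the path and C1-C3 at 1.52 Å.

Which way does charge move between the two molecules? Charges are IAO charges and bond orders are Wiberg bond orders in the IAO basis, at B3LYP-D3(BJ)/def2-SVP. The gap from the HOMO of partner B to the LUMO of partner A at B3LYP-D3(BJ)/def2-SVP, 4.4 eV, is smaller than the gap from the HOMO of partner A to the LUMO of partner B at B3LYP-D3(BJ)/def2-SVP, 5.5 eV. Partner B has given up 0.08 e of charge at the transition state, and partner A has taken up 0.08 e of charge at the transition state.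

How far along the path does the saddle point stand? Its new bonds show C7-C2 with a bond order of 0.14 at the transition state and C1-C3 with a bond order of 0.52. The ring bonds around them show C8-C4 with a bond order of 1.42, C7-C8 with a bond order of 1.48 and C4-C1 with a bond order of 1.27. The alkyne carbons show C2-C3 with a bond order of 2.31. C7-C2 has made 15% of its change in bond order, and C1-C3 has made 52% of its change in bond order. On average the two forming bonds stand at 33% of their change in bond order, with a synchronicity of 0.45 at the transition state. The path runs in one stage. The blind forecast that the transition state would be central does not hold: this is an early transition state.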